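Look at the groups in this step, `COC(=O)[C:2]1=[C:1](c2cc(F)cc(F)c2)[CH2:7][O:3][C:6](=O)[CH2:4]1>>COC(=O)[C:2]([C:1](c1cc(F)cc(F)c1)=[CH2:7])=[CH2:4].O=[C:6]=[O:3]`, and you find a methyl ester on C2 and, on C1, an aryl group with two fluorine atoms, both meta to C1.

The step drawn here, read from left to right, is a retro-hetero-Diels-Alder loss of carbon dioxide from a 3,6-dihydro-2-pyranone to a diene.

What is the reactant? It is a six-membered cyclic ester. C2 and C1 share the ring double bond, C1 is joined to the methylene carbon C7, C7 to the ring oxygen O3, O3 to the carbonyl carbon C6, and C6 to the methylene carbon C4, which closes the ring at C2. C6 also carries the exocyclic carbonyl oxygen. The methylene carbon C4 stands next to the ester-bearing C2, and the methylene carbon C7 next to the aryl-bearing C1. No atom in any of the three molecules carries a formal charge.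

Which bonds break? Two of them: C4-C6 and C7-O3. What becomes of the carbon skeleton? C4-C2 rises to a double bond, C1-C7 rises to a double bond, and C2-C1 drops to a single bond. That gives you the open-chain diene `[CH2:4]=[C:2]([C:1](=[CH2:7])c1cc(F)cc(F)c1)C(=O)OC`, with one methylene end at C4 and the other at C7. And the remaining two ring atoms? O3-C6 rises to a double bond, so C6 now holds two doubly bound oxygens, and you have `O=C=O`.

A solvent model enters by single points alone, on the geometries optimised in the gas phase; as its zero a barrier has the reactant at its lowest located minimum; the barriers told here are electronic energies, all at B3LYP-D3(BJ)/def2-SVP.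

This step has a barrier of 42.2 kcal/mol in a conductor-like polarizable continuum model of acetonitrile and one of 42.5 kcal/mol in the SMD (solvation model based on density) continuum model of acetonitrile, and the shift is +0.3 kcal/mol.

Looking at all 493 counted steps of this class, the same change of model shifts the barrier by +0.7 kcal/mol in the median, and by +0.3 kcal/mol to +1.1 kcal/mol in eight of ten; this step is one of the counted; it lies at the lower edge of that span.

Should a further step of the class come up, add 0.7 kcal/mol to its barrier in the conductor-like model of acetonitrile to estimate the one in the SMD model of acetonitrile, plus or minus 0.4 kcal/mol, the span's greatest distance from the median; the margin takes up the spread of the shift: how near a continuum model comes to a real solvent is another matter; at 0.4 kcal/mol the margin is over half of the median's 0.7 kcal/mol: the rule says which way the barrier shifts rather than how far.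

This step's barrier by the rule is 42.2 kcal/mol plus 0.7 kcal/mol, which is 42.9 kcal/mol; computed in the SMD model of acetonitrile, the barrier is 42.5 kcal/mol, so that 0.4 kcal/mol lies between the two, inside the margin; without the 0.7 kcal/mol of the rule the gap is 0.3 kcal/mol, the smaller of the two: here the 0.7 kcal/mol takes the estimate further off.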